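I begin with the ring in which the bonds change, and I read it off the step as drawn: `C1C[C:7](=[CH2:5])[C:2]1=[CH2:8].C1COC(C[CH:4]=[O:3])O1>>C1COC(C[C@H:4]2[CH2:8][C:2]3=[C:7](CC3)[CH2:5][O:3]2)O1`. At the saddle point the reacting atoms form a ring of six: C8, C2, C7, C5, O3 and C4. I walk round it. C8 and C5 are the two methylene ends on the four-membered ring of `[CH2:8]=[C:2]1CC[C:7]1=[CH2:5]`. C2 and C7 are the ring carbons that carry them, and they are bonded to each other. C4 and O3 are the carbon and the oxygen of the aldehyde group in `O=CCC1OCCO1`.

The step drawn here, read from left to right, is a hetero-Diels-Alder reaction of a diene with a heterodienophile.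

Two bonds form: C8-C4 and C5-O3. C2-C7 rises to a double bond. C8-C2 drops to a single bond. C7-C5 drops to a single bond. C4-O3 drops to a single bond as well. That gives `C1COC(C[C@H]2CC3=C(CC3)CO2)O1`, with a new six-membered ring that holds one oxygen. The side chain with its two-oxygen ring is carried along unchanged.

The saddle point is exo. It and the minima on both sides were optimised at B3LYP-D3(BJ)/def2-SVP. Every other level here is a single point on those same structures.

I have one step and three levels. How high is the barrier at the level of the geometry? What does each single point give on the same structures? And what of the reaction energy? I take them one at a time.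

What follows is electronic energy at B3LYP-D3(BJ)/def2-SVP in the gas phase, with each barrier counted from the separated molecules, wherever nothing else is named. The step has to pass a barrier of 17.5 kcal/mol above the separated molecules, in electronic energy at B3LYP-D3(BJ)/def2-SVP in the gas phase. Now the single points. The first of them yields a barrier of 25.5 kcal/mol above the separated molecules, in electronic energy at B3LYP/6-31G(d)//B3LYP-D3(BJ)/def2-SVP in the gas phase. Next comes a barrier of 23.0 kcal/mol above the separated molecules, in electronic energy at M06-2X/6-311+G(d,p)//B3LYP-D3(BJ)/def2-SVP in the gas phase.

Now the other end of the path, the product against the two reactants. The step ends with a -23.6 kcal/mol reaction energy between the separate, relaxed molecules of the two sides, in electronic energy at B3LYP-D3(BJ)/def2-SVP in the gas phase. The first single point yields a -18.3 kcal/mol reaction energy between the separate, relaxed molecules of the two sides, in electronic energy at B3LYP/6-31G(d)//B3LYP-D3(BJ)/def2-SVP in the gas phase. The second yields a -26.3 kcal/mol reaction energy between the separate, relaxed molecules of the two sides, in electronic energy at M06-2X/6-311+G(d,p)//B3LYP-D3(BJ)/def2-SVP in the gas phase.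

I return to the saddle point and set each single point against the level of the geometry, in the same order.

With B3LYP-D3(BJ)/def2-SVP as the reference, B3LYP/6-31G(d)//B3LYP-D3(BJ)/def2-SVP gives a barrier, counted from the separated molecules, that is 8.0 kcal/mol higher, in electronic energy in the gas phase. For the second single point, with B3LYP-D3(BJ)/def2-SVP as the reference, M06-2X/6-311+G(d,p)//B3LYP-D3(BJ)/def2-SVP gives a barrier, counted from the separated molecules, that is 5.5 kcal/mol higher, in electronic energy in the gas phase.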